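Start with the structures as drawn. The amino member is `C/[N:5]=[C:3](N)/[C:9](N)=[CH:7]/C` and the hydrogen member is `C/[N:5]=[C:3](N)/[CH:9]=[CH:7]/C`. Both are four-atom chains running N5, C3, C9, C7. N5 carries a methyl group, C3 an amino group, C7 a methyl group and a hydrogen. The new bond C7-N5 forms, and the chain closes to a ring of four atoms, `C[N:5]1[C:3](N)=[C:9](N)[CH:7]1C` in one case and `C[N:5]1[C:3](N)=[CH:9][CH:7]1C` in the other. Along the way C9-C7 drops to a single bond, C3-C9 rises to a double bond, and C3-N5 drops to a single bond.

The one change sits on C9: an amino group or a hydrogen. C9 takes no new partner itself. It is joined directly to C7, one end of the new bond, and to C3.

What would one expect from this? The forecaster reasoned that the amino group on C9 would feed its lone pair into the conjugated open chain and would stabilize the starting material. It expected part of that conjugation to be given up as the chain twists toward closure. The forecaster argued that the closed ring would set two amino groups on neighbouring ring carbons, that this should bring lone-pair repulsion, and that the transition state would already feel some of it. The amino member should then have the harder closure, with a gap between the two that was guessed to be small.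

Before the energies, the convention: what follows is electronic energy at ωB97M-V/def2-TZVP on geometries from B3LYP-D3(BJ)/def2-SVP in the gas phase wherever nothing else is named, with each barrier counted from the minimum at the reactant end of the path. On the two barriers, the blind forecast that the hydrogen member would have the lower barrier holds: the barrier in electronic energy above the minimum at the reactant end of the path at ωB97M-V/def2-TZVP//B3LYP-D3(BJ)/def2-SVP in the gas phase for the amino member, 50.3 kcal/mol, is higher than that for the hydrogen member, 46.5 kcal/mol. For the effect of the one change the calculation gives that the barrier in electronic energy above the minimum at the reactant end of the path at ωB97M-V/def2-TZVP//B3LYP-D3(BJ)/def2-SVP in the gas phase of the amino member lies 3.8 kcal/mol above that of the hydrogen member. On the size of it, the blind forecast of 2.0 kcal/mol for the gap by which the hydrogen member would lie below the other, both barriers taken in electronic energy above the minimum at the reactant end of the path at ωB97M-V/def2-TZVP//B3LYP-D3(BJ)/def2-SVP in the gas phase, came out 1.8 kcal/mol too small, which counts as a hit.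

Where does each closure end? According to the calculation, the reaction energy in electronic energy between the minima at the two ends of the path at ωB97M-V/def2-TZVP//B3LYP-D3(BJ)/def2-SVP in the gas phase for the hydrogen member, 19.2 kcal/mol, is lower than that for the amino member, 22.8 kcal/mol. As for the place of the saddle point along the path, the transition state is central in both members.

Now the two ends of the new bond at the transition state. On terms, by bond order is meant the Wiberg bond order in the IAO basis, by charge the IAO charge, at B3LYP-D3(BJ)/def2-SVP. For the nitrogen end the calculation finds that the charge on N5 at the transition state of the hydrogen member, -0.33 e, and that at the transition state of the amino member, -0.32 e, are about the same. For the carbon end, the neighbour of the changed position, it finds that the charge on C7 at the transition state of the hydrogen member, 0.04 e, is more positive than that at the transition state of the amino member, 0.00 e. Which charge on C7 goes with the lower barrier in this pair? In this pair the lower barrier in electronic energy above the minimum at the reactant end of the path at ωB97M-V/def2-TZVP//B3LYP-D3(BJ)/def2-SVP in the gas phase goes with the more positive charge on C7 at the transition state.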